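Start with what hangs on the reacting atoms in `C[C:1](=[O:9])[C@@H:2](C1OCCO1)[SiH:4](C)C>>C/[C:1]([O:9][SiH:4](C)C)=[CH:2]/C1OCCO1`. C2 carries one hydrogen, the dimethylsilyl group through Si4, and a ring carbon, while its neighbour C1 is a ketone carbon bearing a methyl group and double-bonded to O9. As drawn, from left to right, this step is a 1,3-shift of a silyl group from carbon to oxygen.

The left-hand molecule is a ketone with silicon on the carbon next to the carbonyl, and that carbon, C2, is drawn as a stereocentre. The ring has five atoms, three carbons and two oxygens, and its point of attachment is a carbon bonded to both oxygens, which makes it a cyclic acetal. Si4 bears a hydrogen and two methyl groups.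

The right-hand molecule is a silyl enol ether. Si4-O9 is the new bond, and Si4-C2 is lost. C1-O9 drops to a single bond, and C2-C1 rises to a double bond. On the product side, C1 carries the methyl group and the silyloxy oxygen O9, and C2 carries one hydrogen and the ring. The methyl group and the ring are drawn trans across the double bond, and C2 is a stereocentre no longer.

Electronic energies in the gas phase are used throughout; the geometries come from B3LYP-D3(BJ)/def2-SVP and stay the same at both levels; each reaction energy is taken between the reactant and the product, each at its lowest located minimum. The reaction energy of this step is -10.8 kcal/mol at M06-2X/def2-TZVP, -7.9 kcal/mol at ωB97M-V/def2-TZVP; the shift is +2.9 kcal/mol. In this class, with 203 steps counted, the median shift is +2.9 kcal/mol, with eight of ten between +2.5 kcal/mol and +3.4 kcal/mol; this step is among those counted and lies inside that span. For a further step in this class, the class's rule gives its reaction energy at ωB97M-V/def2-TZVP as the one at M06-2X/def2-TZVP plus 2.9 kcal/mol, with a margin of 0.5 kcal/mol (how far the span above reaches from its median); such a margin covers the move from one level to the other and says nothing of the error left at the second. On this step -10.8 kcal/mol plus 2.9 kcal/mol gives -7.9 kcal/mol, which is the value computed at ωB97M-V/def2-TZVP to the tenth.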